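Drawn out, the step is `C[Si](C)(C)C[N@H+:1](C)[BH3-:6].O=[C:4]=[O:3]>>C[Si](C)(C)C[N:1](C)[BH2:6].O=[CH:4][OH:3]`: H1-O3 and H6-C4 form, and H1-N1 and B6-H6 break. Reading it as a synthetic chemist reads any drawing, one molecule hands two hydrogens over to carbon dioxide, `O=[C:4]=[O:3]`. H1 leaves N1 for O3, and H6 leaves B6 for C4. C4-O3 drops to a single bond, and the carbon dioxide ends up as `O=CO`. The molecule that gave up the hydrogens remains as `[BH2:6][N:1](C)C[Si](C)(C)C`, with B6 still on N1.

All five members run through this same exchange, and all five carry a methyl group on N1, beside B6 and H1. What changes is the other group on N1, the atom that gives up H1. That group is bonded directly to the reacting nitrogen, so the variation begins one bond away from the action.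

Three members join N1 to a saturated carbon. In `[BH3-:6][N@@H+:1](C)C[Si](C)(C)C` that carbon is a methylene carrying the trimethylsilyl group, in `[BH3-:6][N@@H+:1](C)Cc1ccccc1` it is a methylene carrying a phenyl ring, and in `[BH3-:6][N@@H+:1](C)C(C)C` it is a carbon carrying two methyl groups. The other two members join N1 directly to a benzene ring, and both have a methoxy group on that ring. It stands across the ring from N1 in `[BH3-][N@H+](C)c1ccc(OC)cc1` and on the neighbouring ring carbon in `[BH3-][N@@H+](C)c1ccccc1OC`.

The reacting atoms stay the same from member to member, and the surroundings of N1 do not. How high is the climb for each group? And which other quantity moves with it?

For the numbers, unless something else is named, barriers are counted from the separated molecules and given in electronic energy, in the gas phase, at ωB97M-V/def2-TZVP//B3LYP-D3(BJ)/def2-SVP. The lowest barriers in electronic energy above the separated molecules at ωB97M-V/def2-TZVP//B3LYP-D3(BJ)/def2-SVP in the gas phase in the series are about the same: 22.7 kcal/mol for the 4-methoxyphenyl member and 22.8 kcal/mol for the isopropyl member. Two more members go side by side: the barrier in electronic energy above the separated molecules at ωB97M-V/def2-TZVP//B3LYP-D3(BJ)/def2-SVP in the gas phase for the benzyl member, 23.9 kcal/mol, and that for the 2-methoxyphenyl member, 24.3 kcal/mol, are about the same. The fifth member comes out with a barrier of 25.1 kcal/mol in electronic energy above the separated molecules at ωB97M-V/def2-TZVP//B3LYP-D3(BJ)/def2-SVP in the gas phase for the (trimethylsilyl)methyl member. Those five values give a range of 2.4 kcal/mol between the lowest and the highest value of the barrier in electronic energy above the separated molecules at ωB97M-V/def2-TZVP//B3LYP-D3(BJ)/def2-SVP in the gas phase in the series.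

One quantity to set beside these climbs is the energy of the whole change, from the two starting molecules to the two products. In rising order of the reaction energy in electronic energy between the separate, relaxed molecules of the two sides at ωB97M-V/def2-TZVP//B3LYP-D3(BJ)/def2-SVP in the gas phase: the 4-methoxyphenyl member, -0.6 kcal/mol; the 2-methoxyphenyl member, 1.3 kcal/mol, and the benzyl member, 1.4 kcal/mol, and the isopropyl member, 1.4 kcal/mol, about the same; the (trimethylsilyl)methyl member, 3.4 kcal/mol. Does the reaction energy go along with the barrier here? Among the five members, in every pair that differs in both, the lower barrier in electronic energy above the separated molecules at ωB97M-V/def2-TZVP//B3LYP-D3(BJ)/def2-SVP in the gas phase goes with the lower reaction energy between the separate, relaxed molecules of the two sides; in two further pairs the barrier differs though the reaction energy does not. The next thing to ask about is the transition state itself.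

By bond order is meant the Wiberg bond order in the IAO basis, by charge the IAO charge, at B3LYP-D3(BJ)/def2-SVP. How far have the four bonds come at that point? On average the four forming and breaking bonds stand at 61% of their change in bond order at the transition state of the (trimethylsilyl)methyl member, and the transition state of the (trimethylsilyl)methyl member is late. On average the four forming and breaking bonds stand at 57% of their change in bond order at the transition state of the 4-methoxyphenyl member, and the transition state of the 4-methoxyphenyl member is central. On average the four forming and breaking bonds stand at 57% of their change in bond order at the transition state of the 2-methoxyphenyl member, and the transition state of the 2-methoxyphenyl member is central.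

Do the two hydrogens move in the same way? Take the member with the methoxy group across the ring. Around H1, H1-O3 and H1-N1 are about equally far along at the transition state of the 4-methoxyphenyl member. Around H6, B6-H6 and H6-C4 are about equally far along at the transition state of the 4-methoxyphenyl member. Between the two hydrogens, at the transition state of the 4-methoxyphenyl member, B6-H6 is further along than H1-N1. The two sides can be compared in two more members as well: at the transition state of the (trimethylsilyl)methyl member, H1-N1 is less advanced than B6-H6, and B6-H6 is further along than H1-N1 at the transition state of the 2-methoxyphenyl member.

How evenly do the bonds change, group by group? The optimised structures carry a synchronicity of 0.91 at the transition state of the 2-methoxyphenyl member, a synchronicity of 0.89 at the transition state of the isopropyl member and a synchronicity of 0.88 at the transition state of the (trimethylsilyl)methyl member. Two more carry a synchronicity of 0.88 at the transition state of the benzyl member and a synchronicity of 0.88 at the transition state of the 4-methoxyphenyl member.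

The new contact between H1 and O3 is worth a look too, as it is the one a reader can picture most easily. The calculation has an H1-O3 distance of 1.25 Å at the transition state of the 4-methoxyphenyl member, beside an H1-O3 distance of 1.24 Å at the transition state of the 2-methoxyphenyl member.

One atom remains to check, the boron that gives up H6. Does the charge on B6 differ from group to group? The calculation places -0.05 e on B6 at the transition state of the (trimethylsilyl)methyl member, -0.07 e on B6 at the transition state of the benzyl member and -0.08 e on B6 at the transition state of the isopropyl member. It places -0.08 e on B6 at the transition state of the 4-methoxyphenyl member and -0.10 e on B6 at the transition state of the 2-methoxyphenyl member.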